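`[H]/N=[C:3](/C)[CH2:5]/[N:4]=[CH:2]\C`

On C3 sit a methyl group and a doubly bonded nitrogen that carries one hydrogen, and next to C3 stands the methylene carbon C5, in the step `[H]/N=[C:3](/C)[CH2:5]/[N:4]=[CH:2]\C>>[H]/N=[C:3](C)\[N+:4](=[CH:2]\C)[CH2-:5]`.

The class of this step gathers steps that start from one molecule, drawn from two public data sets and recomputed alike, in each of which, as here, a carbon-nitrogen bond forms and a carbon-carbon bond breaks. The class takes in which changing bonds share an atom and leaves out all else in a structure; in size the members go up to 10 non-hydrogen atoms.

The reactant is a single open chain, with an imine on each side of C5. C5 carries two hydrogens and is bonded to C3 on one side and to N4 on the other. N4 is doubly bonded to C2, and C2 carries one hydrogen and a methyl group. The C3-N4 bond forms and the C5-C3 bond breaks in the same step, which hands the whole C3 unit, with its methyl group and its imine nitrogen, from carbon C5 to the neighbouring nitrogen N4. At the saddle point C3, N4 and C5 form a three-membered ring, and C2 lies outside it. In the product C3 bears the new bond to N4. N4 now has three carbon neighbours and a formal positive charge, and C5 is a methylene end with a formal negative charge.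

Geometries from B3LYP-D3(BJ)/def2-SVP; on them electronic energies in the gas phase, barriers from the minimum at the reactant end of the path. 60.5 kcal/mol at B3LYP-D3(BJ)/def2-SVP, 66.0 kcal/mol at ωB97M-V/def2-TZVP: this step's barrier moves by +5.5 kcal/mol between the two. For that change the class's median is -1.9 kcal/mol over 297 steps computed alike; eight of ten lie between -5.2 kcal/mol and +5.7 kcal/mol; this step lies inside that span. The class's median move, -1.9 kcal/mol, is smaller than the allowance, so it is the allowance that counts; for a next step of this class computed alike, add the class's median to its barrier at B3LYP-D3(BJ)/def2-SVP and allow 7.6 kcal/mol either way for the barrier at ωB97M-V/def2-TZVP: it held in eight of ten or more of these steps. Taken as it is, this step's barrier at B3LYP-D3(BJ)/def2-SVP misses the one at ωB97M-V/def2-TZVP by 5.5 kcal/mol; with the median added it reads 58.6 kcal/mol and misses by 7.4 kcal/mol: within the allowance; on this step the median added makes the miss larger, not smaller. The 297 steps counted include this step.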